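The trifluoromethyl member: `CO[C:5]1=[CH:1][CH:8]=[CH:2]C1.FC(F)(F)[CH:6]=[O:7]>>CO[C@:5]12C[C@H:2]([CH:8]=[CH:1]1)[C@@H:6](C(F)(F)F)[O:7]2`

The methyl member: `CO[C:5]1=[CH:1][CH:8]=[CH:2]C1.C[CH:6]=[O:7]>>CO[C@@:5]12C[C@@H:2]([CH:8]=[CH:1]1)[C@H:6](C)[O:7]2`

The pair shown is made of two reactions of a single class: from left to right as drawn, a hetero-Diels-Alder reaction of a diene with a heterodienophile each time.

Common to both reactions: the same diene on the left, a five-membered carbon ring with a methoxy group on C5 and double bonds at C1-C5 and C2-C8. Beside it stands an aldehyde with its carbonyl at C6-O7: trifluoroacetaldehyde in the trifluoromethyl member, acetaldehyde in the methyl member. On the right of each arrow there is one bicyclic molecule. Same bond changes in both, so I note them once. C2-C6 forms. C5-O7 forms. No bond breaks outright. C1-C5 drops to a single bond. C2-C8 drops to a single bond. C6-O7 drops to a single bond. C8-C1 rises to a double bond. Ring check for later: C5, C1, C8, C2, C6 and O7 now make a six-membered ring, with the methylene of the old ring bridging C5 and C2. The one group changed is the substituent on C6: trifluoromethyl in one member, methyl in the other. It sits directly on an atom whose bonds change, on both sides of the arrow: on the aldehyde carbon at left, and at right on the ring carbon bonded to C2 and O7.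

Neither the level nor the medium changes: each number is a reaction energy at B3LYP-D3(BJ)/def2-SVP in the gas phase; the structures of reactants and products were optimised once, at B3LYP-D3(BJ)/def2-SVP, and their harmonic frequencies come from that level too; reaction energies are ranked with their signs, the more negative being the lower, and not ranked at 1.0 kcal/mol or less apart; one definition serves both members: right-hand side less left-hand side, taken between the separate, relaxed molecules of the two sides; each free energy is that of ideal gases at 1 atm and 298.15 K; two molecules end as one in both reactions: translation and rotation are given up for vibration, a loss of entropy that the free energy counts and the electronic energy does not.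

The trifluoromethyl member has a reaction energy of -20.8 kcal/mol in electronic energy, the methyl member one of -9.8 kcal/mol; the trifluoromethyl member's reaction energy is the lower of the two, by 11.0 kcal/mol.

The trifluoromethyl member's reaction energy in free energy amounts to -2.1 kcal/mol, the methyl member's to 8.7 kcal/mol: the trifluoromethyl member is lower in reaction energy by 10.8 kcal/mol.

Run the methyl member's reaction forwards and the trifluoromethyl member's backwards, on paper: the energy of that exchange is the methyl member's reaction energy less the trifluoromethyl member's.

From electronic energy to free energy, +18.7 kcal/mol is the shift of the trifluoromethyl member's reaction energy and +18.5 kcal/mol that of the methyl member's: the difference goes from +11.0 kcal/mol to +10.8 kcal/mol, a change of 0.2 kcal/mol.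

In this class, where 479 pairs of 470 reactions are counted, one reaction energy shifts by 18.9 kcal/mol and a pair's difference by 0.3 kcal/mol (median sizes); in eight pairs out of ten the difference changes by 0.7 kcal/mol at most; a lower member is named in electronic energy in 337 pairs; in free energy that member stays lower in 317, gives way in none, and the call is too close in 20; this pair is part of that count.

If a further pair from the class is to be judged, the difference in electronic energy serves as the estimate in free energy, to within 0.7 kcal/mol eight times out of ten; in 317 of the 337 ranked pairs the lower member stays the same; the 0.3 kcal/mol of a difference compares with 18.9 kcal/mol for a reaction energy on its own: at least double; the 0.7 kcal/mol reflects how the differences scatter, not how accurate the harmonic treatment is.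

The rule, applied to this pair, misses by 0.2 kcal/mol, within the 0.7 kcal/mol allowed; the trifluoromethyl member stays the lower member, in electronic energy and in free energy.

How often such an estimate holds was counted on some computed cases of the class; for further cases it may hold less often.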